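`C/[N:1]=[C:6](\c1ccc(C#N)cc1)[O:2][c:4]1ccccc1`

Let us begin with what sits on the atoms that matter. N1 carries a methyl group and a double bond to C6. C6 carries a benzene ring with a cyano group at the para position, and it also carries O2. O2 in turn is joined to C4, a carbon of an unsubstituted phenyl ring. We draw the step on the board: `C/[N:1]=[C:6](\c1ccc(C#N)cc1)[O:2][c:4]1ccccc1>>C[N:1]([C:6](c1ccc(C#N)cc1)=[O:2])[c:4]1ccccc1`. On the right-hand side C4 stands on N1, and O2 stands on C6 alone as a carbonyl oxygen. We read off that C4-N1 forms and C4-O2 breaks, while C6-N1 drops to a single bond and O2-C6 rises to a double bond.

As drawn, from left to right, this step is a Chapman rearrangement.

What should we look for, going by the structures alone? The forecaster pictured a cyclic arrangement with C4 held by both N1 and O2. The forecaster reasoned that the lone pair on N1 would attack C4. It reasoned that an unactivated migrating ring would make that attack costly. The cyano group was thought to have a small effect on the barrier. The forecaster concluded that the cyclic geometry and the unactivated ring would together fix the height of the climb. In the forecaster's view the attack by N1 should come first, with C4-N1 changing before C4-O2. The forecaster judged that the cyclic geometry would keep the transition state central. It expected a single stage for an unactivated ring.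

Now we walk the path from the reactant end. What follows is electronic energy at B3LYP-D3(BJ)/def2-SVP in the gas phase wherever nothing else is named, with each barrier counted from the minimum at the reactant end of the path. By bond order is meant the Wiberg bond order in the IAO basis, by charge the IAO charge. Our eyes stay on C4 and its two neighbours, N1 and O2. At 24% of the stretch of the path in which the bonds change the electronic energy at B3LYP-D3(BJ)/def2-SVP in the gas phase is 32.1 kcal/mol above the minimum at the reactant end of the path, with C4-N1 at 2.03 Å (bond order 0.20), C4-O2 at 1.53 Å (0.81).

Where does the transition state lie along this stretch? The transition state lies at 46% of the stretch of the path in which the bonds change. The blind forecast that the transition state would be central holds: judged by how far the bond changes have come, the transition state is central.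

How high does it stand? The calculation finds a barrier in electronic energy above the minimum at the reactant end of the path at B3LYP-D3(BJ)/def2-SVP in the gas phase that comes to 40.5 kcal/mol. Beside that barrier stands a barrier in electronic energy above the minimum at the reactant end of the path at ωB97M-V/def2-TZVP//B3LYP-D3(BJ)/def2-SVP in the gas phase that comes to 41.5 kcal/mol. On the height itself, the blind forecast of 38.0 kcal/mol for the barrier in electronic energy above the minimum at the reactant end of the path at B3LYP-D3(BJ)/def2-SVP in the gas phase was 2.5 kcal/mol too low.

Do the two drawn bonds change together or one after the other? C4-N1 reaches half of its change at 46% of the stretch of the path in which the bonds change, and C4-O2 reaches half of its change at 51% of that stretch. The blind forecast that C4-N1 would change before C4-O2 along the path stays open: the calculation does not settle it. Regarding the shape of the path, the forecast that the path would run in one stage holds: along the path the bonds change in one stage.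

Beyond the saddle point we look again at C4-N1 and C4-O2. At 73% of the stretch of the path in which the bonds change the electronic energy at B3LYP-D3(BJ)/def2-SVP in the gas phase is 25.5 kcal/mol above the minimum at the reactant end of the path, with C4-N1 at 1.63 Å (bond order 0.83), C4-O2 at 1.97 Å (0.19). The point at 73% of that stretch is not the path's end: its energy stands 43.2 kcal/mol above the minimum at the product end of the path. Overall the calculation gives a reaction energy in electronic energy between the minima at the two ends of the path at B3LYP-D3(BJ)/def2-SVP in the gas phase that comes to -17.7 kcal/mol.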